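`COc1ccc2[c:9](c(c(oc2c1)=O)S(c1ccc(cc1)C)(=O)=O)[O-:6].[Br:1][CH2:7]C=C`

The bonds at issue are O6-C7 and C7-Br1, in the reaction `COc1ccc2[c:9](c(c(oc2c1)=O)S(c1ccc(cc1)C)(=O)=O)[O-:6].[Br:1][CH2:7]C=C>>c1c2oc(=O)c([c:9](c2ccc1OC)[O:6][CH2:7]C=C)S(=O)(=O)c1ccc(C)cc1.[Br-:1]`. O6-C7 forms and C7-Br1 breaks. As drawn, the step is an SN2 attack on an alkyl halide by an aryloxide.

The structures show what surrounds the reacting atoms. O6 carries the formal negative charge and is bonded to C9, a carbon of the ring system. One ring neighbour of C9 bears the sulfonyl group with its tolyl ring, and that neighbour is in turn bonded to the ring carbonyl carbon. A methoxy group stands on the benzene ring of the fused system, away from the reacting atoms. On the other partner, C7 is a methylene carbon bonded to Br1 and to a vinyl group.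

Several questions are open. How long are the two reacting bonds at the saddle point, and how are O6, C7 and Br1 arranged there? How far has each bond changed? Which partner gives up electrons? What is the barrier, and where does the step finish?

The allyl bromide has C7-Br1 measuring 1.98 Å at the path's reactant end. For the saddle point, the calculation places O6-C7 at 1.87 Å and C7-Br1 at 2.74 Å at the saddle, and the optimised structure shows O6-C7-Br1 at 163° at the saddle. The new bond in the product has O6-C7 of length 1.47 Å in the path's last minimum.

Lengths alone leave the extent of bonding open. In what comes next, Wiberg bond orders and charges come from GFN2-xTB. The saddle point carries an O6-C7 bond order of 0.43 at the saddle and a C7-Br1 bond order of 0.30. Beside these stands C9-O6, with a C9-O6 bond order of 1.34.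

Which way does charge move between the partners? The substrate has given up charge at the transition state, and the allyl bromide has taken up charge at the transition state.

Now the energetics. The geometries and energies come from OrbMol v2 (a neural network potential). For the energies, gas-phase free energy (298 K and 1 atm, low modes after Grimme) is meant, measured from the separate molecules, where nothing else is named. The computed climb comes out as a 26.6 kcal/mol barrier. For the step as drawn, the calculation shows a 22.1 kcal/mol reaction energy, between the separate, relaxed molecules of the two sides. The path started from one initial conformer. The potential was fitted to ωB97M-V with def2-TZVPD.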